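Let us put the two reactions side by side on the board and read what is drawn. The methyl member is `C[C:2](C)=[CH2:4].N=[C:1]=[O:5]>>[H]/N=[C:1]1/[O:5][C:2](C)(C)[CH2:4]1`, the hydrogen member is `C[CH:2]=[CH2:4].N=[C:1]=[O:5]>>[H]/N=[C:1]1/[O:5][CH:2](C)[CH2:4]1`. In both, the alkene meets `N=[C:1]=[O:5]`, and a ring of four atoms closes: C4-C1 forms, C2-O5 forms, C2-C4 drops to a single bond, and C1-O5 drops to a single bond. C4 is a methylene carbon of the alkene in both members. C1 sits between nitrogen and O5. The one thing we change sits on C2 itself, an atom that gains a bond to oxygen. In `[CH2:4]=[C:2](C)C` C2 bears two methyl groups, and in `C=CC` it bears one methyl group and one hydrogen.

What would one say from the drawings alone? The forecaster pictured a polar addition in which the alkene would attack through C4. It reasoned that positive character would build up on C2 at the transition state. The forecaster argued that two alkyl groups on C2 should carry such a charge better than one, and that they should also make the alkene the better nucleophile. It thought that the added group would get in the way of the closing oxygen, but it judged that this cost would be outweighed. The methyl member was therefore expected to have the lower barrier, with a gap of some size attached to that guess.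

Now we need energies, and a convention for them: barriers are counted from the separate reactants, each as the data set optimised it on its own; unless something else is named they are given in electronic energy, in the gas phase, at B3LYP-D3/TZVP. The energies are the RGD1 data set's own, at B3LYP-D3/TZVP; the set assigned each saddle point to its reaction with a trained classifier and reports no path followed from any of them at a DFT level; bond orders and charges are ours, at B3LYP-D3(BJ)/def2-SVP on the data set's geometries. On the two barriers: the blind forecast that the methyl member would have the lower barrier holds: the barrier in electronic energy at B3LYP-D3/TZVP in the gas phase (above the separate reactants, each as the data set optimised it on its own) for the hydrogen member, 50.2 kcal/mol, is higher than that for the methyl member, 45.3 kcal/mol. For the difference the calculation gives a clear figure: the barrier in electronic energy at B3LYP-D3/TZVP in the gas phase (above the separate reactants, each as the data set optimised it on its own) of the methyl member lies 4.9 kcal/mol below that of the hydrogen member. On the size of the gap: the blind forecast of 4.0 kcal/mol for the gap by which the methyl member would lie below the other, both barriers taken in electronic energy at B3LYP-D3/TZVP in the gas phase (above the separate reactants, each as the data set optimised it on its own), came out 0.9 kcal/mol too small, which counts as a hit.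

Next we look at each saddle point. A word on the yardstick: bond orders are Wiberg bond orders in the IAO basis, at B3LYP-D3(BJ)/def2-SVP on the data set's geometries. The group stands on C2. The bond we ask about at once is C2-O5, and the calculation finds that C2-O5 at the transition state of the hydrogen member, 2.12 Å, is shorter than that bond at the transition state of the methyl member, 2.19 Å. Its partner in the ring is C4-C1, where C4-C1 at the transition state of the hydrogen member, 1.82 Å, is longer than that bond at the transition state of the methyl member, 1.77 Å. Within each saddle point we compare the two new bonds: at the transition state of the methyl member, C2-O5 is less advanced than C4-C1, and C4-C1 is further along than C2-O5 at the transition state of the hydrogen member. Averaged over both bonds, the mean share of their change in bond order that the two forming bonds have made at the transition state of the hydrogen member, 40%, and that at the transition state of the methyl member, 40%, are about the same. On how evenly the bonds change, the calculation says that the synchronicity at the transition state of the methyl member, 0.45, is smaller than that at the transition state of the hydrogen member, 0.60. As for position, the transition state of the methyl member is early, while the transition state of the hydrogen member is central. For the product side the calculation gives this comparison: the reaction energy in electronic energy at B3LYP-D3/TZVP in the gas phase (between the molecules of the two sides, each as the data set optimised it on its own) for the hydrogen member, 8.5 kcal/mol, is higher than that for the methyl member, 5.1 kcal/mol.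

Which distance at the transition state goes with the barrier in our pair?

In this pair the lower barrier in electronic energy at B3LYP-D3/TZVP in the gas phase goes with the longer C2-O5 distance at the transition state.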